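`CC/[CH:2]=[N+:6](/C)[O-:9].C[C:3]([N+](=O)[O-])=[CH2:4]`

Two bonds have to be made: C2-C4 forms and O9-C3 forms. No bond of either reactant is cut outright. The reactants are `CC/[CH:2]=[N+:6](/C)[O-:9]` and `C[C:3]([N+](=O)[O-])=[CH2:4]`. In the former, C2 is doubly bonded to N6, which carries a methyl group and a formal positive charge, and N6 is singly bonded to O9, which carries the formal negative charge. In the latter, C3 bears a methyl group and the nitro group and is doubly bonded to the methylene carbon C4. As the new bonds close, C2-N6 drops to a single bond and C4-C3 drops to a single bond, and the formal charges on N6 and O9 vanish. The product `CC[C@@H:2]1[N:6](C)[O:9][C@:3](C)([N+](=O)[O-])[CH2:4]1` is a saturated ring in which O9 is joined to the carbon that holds both the methyl and the nitro group, while C4 links that carbon to C2, the carbon with the ethyl group. The whole change is written `CC/[CH:2]=[N+:6](/C)[O-:9].C[C:3]([N+](=O)[O-])=[CH2:4]>>CC[C@@H:2]1[N:6](C)[O:9][C@:3](C)([N+](=O)[O-])[CH2:4]1`. At the saddle point the reacting atoms form a ring of five atoms, and the approach is exo. The saddle point and the minima on both sides were optimised at B3LYP-D3(BJ)/def2-SVP in the gas phase; every other level is a single point on those geometries. How high is the barrier at the geometry's own level, and what does each of the other levels make of it? By convention, energies are given in electronic energy at B3LYP-D3(BJ)/def2-SVP in the gas phase, unless something else is named, and a barrier is counted from the separated molecules. For the step the optimisation level yields a 3.8 kcal/mol barrier in electronic energy above the separated molecules at B3LYP-D3(BJ)/def2-SVP in the gas phase, and the product side lies at a -32.2 kcal/mol reaction energy in electronic energy between the separate, relaxed molecules of the two sides at B3LYP-D3(BJ)/def2-SVP in the gas phase. The next level keeps the name of the method and changes the basis set; the single points return a 3.9 kcal/mol barrier in electronic energy above the separated molecules at B3LYP-D3(BJ)/6-31G(d)//B3LYP-D3(BJ)/def2-SVP in the gas phase. For this pair, set against B3LYP-D3(BJ)/def2-SVP, B3LYP-D3(BJ)/6-31G(d)//B3LYP-D3(BJ)/def2-SVP moves the barrier, counted from the separated molecules, by 0.1 kcal/mol, which counts as about the same, both in electronic energy in the gas phase. The reaction energy there comes out as a -33.1 kcal/mol reaction energy in electronic energy between the separate, relaxed molecules of the two sides at B3LYP-D3(BJ)/6-31G(d)//B3LYP-D3(BJ)/def2-SVP in the gas phase. Two levels with another method remain. One of them yields a 9.1 kcal/mol barrier in electronic energy above the separated molecules at M06-2X/6-311+G(d,p)//B3LYP-D3(BJ)/def2-SVP in the gas phase, beside a -36.3 kcal/mol reaction energy in electronic energy between the separate, relaxed molecules of the two sides at M06-2X/6-311+G(d,p)//B3LYP-D3(BJ)/def2-SVP in the gas phase. As for the shift, set against B3LYP-D3(BJ)/def2-SVP, M06-2X/6-311+G(d,p)//B3LYP-D3(BJ)/def2-SVP raises the barrier, counted from the separated molecules, by 5.3 kcal/mol, both in electronic energy in the gas phase. The other has a 12.1 kcal/mol barrier in electronic energy above the separated molecules at M06-2X/def2-TZVP//B3LYP-D3(BJ)/def2-SVP in the gas phase, beside a -33.4 kcal/mol reaction energy in electronic energy between the separate, relaxed molecules of the two sides at M06-2X/def2-TZVP//B3LYP-D3(BJ)/def2-SVP in the gas phase. Here, set against B3LYP-D3(BJ)/def2-SVP, M06-2X/def2-TZVP//B3LYP-D3(BJ)/def2-SVP raises the barrier, counted from the separated molecules, by 8.3 kcal/mol, both in electronic energy in the gas phase.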